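The reaction as drawn is `C[C:7](C)=[O+:1][O-:5].O=[N+]([O-])c1cccc(C[NH2:8])c1>>C[C:7](C)([O:1][OH:5])[NH:8]Cc1cccc([N+](=O)[O-])c1`. The step drawn here, read from left to right, is an addition of an N-H bond across a carbonyl oxide.

The left side holds two separate molecules. One of them, `C[C:7](C)=[O+:1][O-:5]`, has two methyl groups on C7, and C7 is double-bonded to O1; O1 carries a formal positive charge, and the terminal oxygen O5, bonded to it, a formal negative charge. The other, `O=[N+]([O-])c1cccc(C[NH2:8])c1`, is a primary amine: N8 bears two hydrogens, H8 among them, and a methylene group, and that methylene links it to a benzene ring with a nitro group in the meta position. The right side holds one molecule, `C[C:7](C)([O:1][OH:5])[NH:8]Cc1cccc([N+](=O)[O-])c1`. Two bonds are new there and one is gone. C7-N8 forms, and it is the link that joins the two starting molecules. N8-H8 breaks, which leaves N8 as a secondary amine nitrogen with one hydrogen. O5-H8 forms on the oxygen at the end of the chain, and that end becomes a hydroperoxide group. C7-O1 drops to a single bond, and the formal charges on O1 and O5 are gone. C7, with three neighbours on the left, has four on the right, all joined by single bonds; the new one is N8, which places the amine nitrogen and the peroxide oxygen on one carbon alongside the two methyl groups.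

Both reaction energies are differences between the separate, relaxed molecules of the two sides, product side less reactant side; the geometries, the harmonic frequencies and the energies all come from one level, B3LYP-D3(BJ)/def2-SVP in the gas phase; the class is one in which two molecules become one; free energies are for ideal gases at 298.15 K, each species at 1 atm; the entropy term of a correction is minus that temperature times the change of entropy, so a loss of entropy gives it a plus sign. This step's reaction energy is -42.9 kcal/mol in electronic energy and -27.7 kcal/mol in free energy: a correction of +15.2 kcal/mol. By itself the entropy term is +12.6 kcal/mol: of two molecules' translation and rotation only one molecule's is left in the product; the remaining +2.6 kcal/mol of the correction comes from zero-point energy and thermal enthalpy. Taking every class together, over 30,148 computed steps in which two molecules become one, none larger than 28 non-hydrogen atoms, the middle one of the corrections is +18.1 kcal/mol; four in five stay between +16.0 kcal/mol and +19.8 kcal/mol; without a class to go by, the rule by the count of molecules gives the estimate: the electronic reaction energy plus 18.1 kcal/mol, with a margin of 2.1 kcal/mol. That count is mostly of cycloadditions, though, and a whole class of any kind can lie outside its margin, often at about 15 kcal/mol. +15.8 kcal/mol is the median correction of 41 counted steps of this one class; four in five of them lie from +13.9 kcal/mol to +17.2 kcal/mol; the step told here stands inside that range. On a further step of the class the estimate of the reaction energy in free energy is its electronic reaction energy plus 15.8 kcal/mol, with a margin of 1.9 kcal/mol, and at least four in five of the counted corrections lie that near the median; what the margin covers is the correction's spread, not the error of a reaction energy. The rule by the count of molecules, worked on this step, gives -24.8 kcal/mol where the calculation has -27.7 kcal/mol: 2.9 kcal/mol apart, outside that rule's margin of 2.1 kcal/mol. With the class's median instead, -42.9 kcal/mol plus 15.8 kcal/mol makes -27.1 kcal/mol, 0.6 kcal/mol away from the computed -27.7 kcal/mol, inside the class's margin of 1.9 kcal/mol; here the class's rule comes nearer.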